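`C[SiH:4](C)[CH2:7]/[CH:6]=[CH:9]/c1ccc(Cl)cc1`

Which bonds between Si4, C7 and C9 have to be made and broken is read from the drawn reaction, `C[SiH:4](C)[CH2:7]/[CH:6]=[CH:9]/c1ccc(Cl)cc1>>C[SiH:4](C)[C@@H:9](c1ccc(Cl)cc1)[CH:6]=[CH2:7]`. The step drawn here, read from left to right, is a 1,3-silyl shift of an allylsilane. The reactant, `C[SiH:4](C)[CH2:7]/[CH:6]=[CH:9]/c1ccc(Cl)cc1`, has a silicon atom, Si4, that carries two methyl groups, one hydrogen and the methylene carbon C7. C7 is bonded to C6, and C6 is joined by a double bond to C9, which bears one hydrogen and a para-chlorophenyl group. That double bond is drawn with the E configuration, with the silylmethyl group and the aryl group on opposite sides. The product, `[CH2:7]=[CH:6][C@H:9](c1ccc(Cl)cc1)[SiH:4](C)C`, is an isomer of the reactant. Si4-C9 is the new bond on the product side, and Si4-C7 is gone: Si4 passes from one end of the three-carbon unit to the other. C6-C9 drops to a single bond, and C7-C6 rises to a double bond, which makes C7 a terminal methylene carbon. C9 in the product holds four different groups, namely the silyl group, the vinyl group, a hydrogen and the para-chlorophenyl group, and it is drawn as a stereocentre with a defined configuration. The comparison is of electronic energies in the gas phase; one set of geometries, optimised at B3LYP-D3(BJ)/def2-SVP, serves both levels; reaction energies are differences between the reactant and the product, each at its lowest located minimum. This step's reaction energy reads 8.4 kcal/mol at B3LYP/def2-SVP and 5.6 kcal/mol at B3LYP-D3(BJ)/def2-SVP, a shift of -2.8 kcal/mol. Within the class, over 227 counted steps, the median shift is -2.0 kcal/mol, with eight of ten between -2.8 kcal/mol and -0.7 kcal/mol; this step, one of those counted, lies at the lower end of that span. As to a further step of the class, take 2.0 kcal/mol off its reaction energy at B3LYP/def2-SVP to estimate the one at B3LYP-D3(BJ)/def2-SVP, give or take 1.3 kcal/mol (how far that span reaches from its median); the margin is on the shift between the two levels alone, not on how accurate either level is. For this step the rule yields 8.4 kcal/mol less 2.0 kcal/mol, that is 6.4 kcal/mol, where B3LYP-D3(BJ)/def2-SVP gives 5.6 kcal/mol, 0.8 kcal/mol away, inside the margin.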